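`CC(C)(c1ncco1)[C:9]#[CH:1].C[S:2][OH:7]`

Of the bonds C9-S2, C1-H7 and O7-H7, which form and which break in `CC(C)(c1ncco1)[C:9]#[CH:1].C[S:2][OH:7]>>CC(C)(c1ncco1)[C:9](=[CH2:1])[S@:2](C)=[O:7]`?

As drawn, from left to right, this step is a syn addition of a sulfenic acid to an alkyne over five centres, giving the vinyl sulfoxide.

C9-S2 is a new bond at the inner alkyne carbon, C1-H7 is a new bond at the terminal alkyne carbon, and O7-H7 is lost. The left side has two molecules. The alkyne `[CH:1]#[C:9]C(C)(C)c1ncco1` ends in C1, which carries one hydrogen, and C1-C9 is its triple bond. On C9 sits a quaternary carbon bearing two methyl groups and an oxazole ring, attached through the ring carbon that lies between nitrogen and oxygen. That ring has one oxygen, one nitrogen and three carbons. The sulfenic acid `C[S:2][OH:7]` has a methyl group on S2, and O7 is the oxygen on S2 that carries H7. The right side has one molecule, the vinyl sulfoxide `[CH2:1]=[C:9]([S@:2](C)=[O:7])C(C)(C)c1ncco1`. C1 is there a methylene end with the former H7 as its second hydrogen, and C1-C9 is drawn as a double bond. The sulfinyl group and the quaternary carbon share C9. S2 has two bonded neighbours in the acid and three in the product, where it is a stereocentre drawn with one specified configuration. Its bond to oxygen is drawn single in the acid and double in the product, and O7 ends with no hydrogen, bonded to sulfur alone.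

Geometries, harmonic frequencies and energies are all computed at B3LYP-D3(BJ)/def2-SVP in the gas phase; each reaction energy is the difference between the separate, relaxed molecules of the two sides: what the product side has, less what the reactant side has; throughout this class two molecules become one. A correction of +3.0 kcal/mol leads from this step's reaction energy of -28.2 kcal/mol in electronic energy to -25.2 kcal/mol with zero-point energy. Zero-point energy is what vibrations hold even at absolute zero; one molecule made from two has more vibrations than the two had together. Class aside, over 22,029 computed steps in which two molecules become one, none larger than 28 non-hydrogen atoms, the median correction is +4.5 kcal/mol, four in five from +3.4 kcal/mol to +5.6 kcal/mol; where no class is known, add 4.5 kcal/mol to the electronic reaction energy and keep a margin of 1.1 kcal/mol. That margin comes from the classes counted, most of them cycloadditions, and holds less often outside them. In this class by itself 289 steps are counted: a median correction of +2.9 kcal/mol, with four in five from +2.7 kcal/mol to +3.1 kcal/mol; this step lies inside that range. For a further step of the class: add 2.9 kcal/mol to its electronic reaction energy to obtain the one with zero-point energy; margin 0.2 kcal/mol, that range's farthest reach from its median; neither margin says how accurate a reaction energy is at this level: each measures the spread of the correction. For this step the count of molecules alone leads to -23.7 kcal/mol, the calculation to -25.2 kcal/mol: a gap of 1.5 kcal/mol, outside the count's margin of 1.1 kcal/mol. The class's rule, worked likewise: -28.2 kcal/mol plus 2.9 kcal/mol gives -25.3 kcal/mol, 0.1 kcal/mol from the computed -25.2 kcal/mol, inside the class's margin of 0.2 kcal/mol; here the class's rule comes nearer.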